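Notes to self, one step. On the ketone `COC(=O)c1ccc([C:4](=[O:6])C(F)F)cc1`, the carbonyl carbon C4 bears a difluoromethyl group and a benzene ring, and that ring carries a methyl ester group para to C4. The other partner is methanol, `[CH3:1][OH:9]`: C1 holds three hydrogens and the hydroxyl oxygen O9, and the two atoms to watch are H1 on C1 and H9 on O9.

Drawn in full: `[CH3:1][OH:9].COC(=O)c1ccc([C:4](C(F)F)=[O:6])cc1>>[CH2:1]=[O:9].COC(=O)c1ccc([C@H:4](C(F)F)[OH:6])cc1`.

So H1-C1 and O9-H9 break, while H1-C4 and H9-O6 form. C1-O9 rises to a double bond and C4-O6 drops to a single bond, which leaves formaldehyde on one side and a secondary alcohol with a new stereocentre at C4 on the other. The step drawn here, read from left to right, is an uncatalysed transfer of two hydrogens from an alcohol to a carbonyl group.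

The forecaster reasoned that the difluoromethyl group next to C4 would make that carbon strongly electrophilic. It expected the para ester group to add further pull through the ring. It thought the transfer of H1 should be easier than for a plain dialkyl ketone. Still, the forecaster argued that a cyclic transfer with no metal or acid to organise the atoms would be costly with two hydrogens moving at once. On the energy balance, the forecaster reasoned that reducing this ketone would release less than oxidising methanol to formaldehyde costs. The forecaster judged that a small carbonyl with two hydrogens would be less stabilised than a conjugated one. It expected the two substituents on the ketone to narrow that gap and leave the step uphill.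

Time for energies: energies are given in electronic energy at ωB97M-V/def2-TZVP//B3LYP-D3(BJ)/def2-SVP in the gas phase, unless something else is named, and a barrier is counted from the separated molecules. The transfer of both hydrogens costs a barrier in electronic energy above the separated molecules at ωB97M-V/def2-TZVP//B3LYP-D3(BJ)/def2-SVP in the gas phase that comes to 30.6 kcal/mol. Concerning that height, the blind forecast of 33.0 kcal/mol for the barrier in electronic energy above the separated molecules at ωB97M-V/def2-TZVP//B3LYP-D3(BJ)/def2-SVP in the gas phase came out 2.4 kcal/mol too high.

The two partners also form a complex, and that minimum is the other place to start the count. Measured from there, the same saddle point shows a barrier in electronic energy above the complex of the two partners at ωB97M-V/def2-TZVP//B3LYP-D3(BJ)/def2-SVP in the gas phase that comes to 36.7 kcal/mol. Counted from the complex of the two partners the barrier in electronic energy at B3LYP-D3(BJ)/def2-SVP in the gas phase is 10.9 kcal/mol higher than counted from the separated molecules. One caution: in a basis of this size each partner borrows the other's basis functions once the two are close, which lowers the complex and the transition state by a few kcal/mol against the separated molecules (basis-set superposition).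

Next question: what does the level of theory do on geometries held fixed? The barrier in electronic energy above the separated molecules in the gas phase, always with the saddle point and the minima on both sides as optimised at B3LYP-D3(BJ)/def2-SVP, comes to 21.5 kcal/mol at B3LYP-D3(BJ)/def2-SVP, 30.3 kcal/mol at B3LYP/6-31G(d), 29.8 kcal/mol at M06-2X/6-311+G(d,p), 29.6 kcal/mol at M06-2X/def2-TZVP and 30.6 kcal/mol at ωB97M-V/def2-TZVP. Each shift against the optimisation level is worth writing down on its own. Set against B3LYP-D3(BJ)/def2-SVP, B3LYP/6-31G(d)//B3LYP-D3(BJ)/def2-SVP raises the barrier, counted from the separated molecules, by 8.9 kcal/mol, both in electronic energy in the gas phase. In the same way, set against B3LYP-D3(BJ)/def2-SVP, M06-2X/6-311+G(d,p)//B3LYP-D3(BJ)/def2-SVP raises the barrier, counted from the separated molecules, by 8.3 kcal/mol, both in electronic energy in the gas phase. And with the remaining level, set against B3LYP-D3(BJ)/def2-SVP, M06-2X/def2-TZVP//B3LYP-D3(BJ)/def2-SVP raises the barrier, counted from the separated molecules, by 8.1 kcal/mol, both in electronic energy in the gas phase.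

Solvent continuum models go last in these notes. Going from the gas phase to a conductor-like polarizable continuum model of acetonitrile at B3LYP-D3(BJ)/def2-SVP, in electronic energy, raises the barrier, counted from the separated molecules, by 1.7 kcal/mol. Next, going from the gas phase to the SMD (solvation model based on density) continuum model of acetonitrile at B3LYP-D3(BJ)/def2-SVP, in electronic energy, moves the barrier, counted from the separated molecules, by 0.8 kcal/mol, which counts as about the same. And for the other solvent, going from the gas phase to the SMD (solvation model based on density) continuum model of toluene at B3LYP-D3(BJ)/def2-SVP, in electronic energy, moves the barrier, counted from the separated molecules, by 0.8 kcal/mol, which counts as about the same.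

Finally, where the step leads. The step carries a reaction energy in electronic energy between the separate, relaxed molecules of the two sides at ωB97M-V/def2-TZVP//B3LYP-D3(BJ)/def2-SVP in the gas phase that comes to 2.3 kcal/mol. The blind forecast of 6.0 kcal/mol for the reaction energy in electronic energy between the separate, relaxed molecules of the two sides at ωB97M-V/def2-TZVP//B3LYP-D3(BJ)/def2-SVP in the gas phase came out 3.7 kcal/mol too high. The path itself has a reaction energy in electronic energy between the minima at the two ends of the path at ωB97M-V/def2-TZVP//B3LYP-D3(BJ)/def2-SVP in the gas phase that comes to 0.7 kcal/mol. Its ends also show a reaction energy in electronic energy between the minima at the two ends of the path at B3LYP-D3(BJ)/def2-SVP in the gas phase that comes to 3.8 kcal/mol.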